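`[N-:6]=[N+:7]=[O:3].COC(OC)[CH:5]=[C:8](C)C>>COC(OC)[C@H:5]1[O:3][N:7]=[N:6][C:8]1(C)C`

`[N-:6]=[N+:7]=[O:3].CC(C)C[CH:5]=[C:8](C)C>>CC(C)C[C@@H:5]1[O:3][N:7]=[N:6][C:8]1(C)C`

Taken from left to right as drawn, each of the two reactions is a 1,3-dipolar cycloaddition of nitrous oxide to an alkene.

One swap separates the two drawings: the group on C5, a dimethoxymethyl group in the dimethoxymethyl member and an isobutyl group in the isobutyl member. In the dimethoxymethyl member, the group's carbon joined to C5 bears two methoxy groups and a hydrogen. In the isobutyl member, a methylene is joined to C5, and that methylene leads on to a carbon with two methyl groups.

Left-hand side of each reaction: two molecules, nitrous oxide with its atoms in the chain N6, N7, O3 and formal charges on N6 and N7, and an alkene with a double bond between C5 and C8. Right-hand side of each: one molecule, a five-membered ring running C5, O3, N7, N6, C8 and back to C5, with no formal charges.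

Same bond changes for both members. New on the right: O3-C5 and N6-C8. C5-C8 drops to a single bond, and O3-N7 drops to a single bond. No connection between labelled atoms is gone altogether.

Position of the swapped group: on C5 on both sides, an atom whose bonds change. On the left C5 is an alkene carbon; on the right it is the ring carbon bonded to O3 and C8.

Both reaction energies are defined alike: the difference between the separate, relaxed molecules of the two sides, with the left-hand side subtracted; at neither level is a structure relaxed again: reactants and products stand as optimised at B3LYP-D3(BJ)/def2-SVP; two reaction energies within 1.0 kcal/mol of each other are too close to call; otherwise the more negative one is named as the lower; the reaction energies compared are electronic ones, for the gas phase.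

At M06-2X/def2-TZVP, -13.6 kcal/mol is computed as the reaction energy of the dimethoxymethyl member, -11.4 kcal/mol as that of the isobutyl member: the dimethoxymethyl member is lower in reaction energy by 2.2 kcal/mol.

Taken at ωB97M-V/def2-TZVP, the reaction energy is -16.0 kcal/mol in the dimethoxymethyl member's case and -13.8 kcal/mol in the isobutyl member's; the difference comes to 2.2 kcal/mol, and the lower value belongs to the dimethoxymethyl member.

Run the isobutyl member's reaction forwards and the dimethoxymethyl member's backwards, on paper: the energy of that exchange is the isobutyl member's reaction energy less the dimethoxymethyl member's.

The step from M06-2X/def2-TZVP to ωB97M-V/def2-TZVP changes the reaction energy of the dimethoxymethyl member by -2.4 kcal/mol and that of the isobutyl member by -2.4 kcal/mol; the difference is +2.2 kcal/mol both times: unchanged to the tenth.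

For 245 counted pairs from 216 reactions of the class, the median sizes are 2.2 kcal/mol for the shift of a reaction energy and 0.2 kcal/mol for the change of a difference; in eight pairs out of ten the change stays at 0.5 kcal/mol or less; of 173 pairs with a lower member at M06-2X/def2-TZVP, that member is still the lower at ωB97M-V/def2-TZVP in 167, the other one in none, and the call is too close in 6; the pairs counted for the class include this pair.

On a further pair from this class, estimate the difference at ωB97M-V/def2-TZVP by the one at M06-2X/def2-TZVP; eight times out of ten the two lie within 0.5 kcal/mol; the ranking is kept in 167 of 173 ranked pairs; for a single reaction energy the median shift is 2.2 kcal/mol: at least twice a difference's 0.2 kcal/mol; the 0.5 kcal/mol reflects how the differences scatter, not how accurate either level is.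

The rule holds exactly here: the difference is the same to the tenth at both settings; and the dimethoxymethyl member keeps the lower reaction energy from M06-2X/def2-TZVP to ωB97M-V/def2-TZVP.

How often such an estimate holds was counted on some computed cases of the class; for further cases it may hold less often.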